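`C[C:7]#[N+:2][N-:9][C:3](c1ccncc1)=[O:8]`

The one bond to be made is C7-O8, and the bonds to be altered are N9-C3, C7-N2 and C3-O8, all in this reaction: `C[C:7]#[N+:2][N-:9][C:3](c1ccncc1)=[O:8]>>C[c:7]1[n:2][n:9][c:3](-c2ccncc2)[o:8]1`. The step drawn here, read from left to right, is a ring closure of an N-acyl nitrile imine to a 1,3,4-oxadiazole.

The reactant is a single open-chain molecule, and everything happens along one run of five atoms. O8 is double-bonded to C3, C3 carries N9 through a single bond, N9 is singly bonded to N2, and N2 is triple-bonded to C7. N2 has a formal positive charge and N9 a formal negative charge, so the molecule is neutral overall. Neither nitrogen carries a hydrogen.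

The two ends of the run are C7 and O8. Beyond the triple bond, C7 bears a methyl group. C3 bears a pyridine ring, attached through the ring carbon para to the pyridine nitrogen. That pyridine ring stands outside the run of reacting atoms, and its bonds are drawn the same on both sides of the arrow. Nothing is lost and nothing is added, so reactant and product are isomers.

To close the ring, O8 bonds to C7, and C7-O8 is the new bond. C7-N2 goes from a triple to a double bond. C3-O8 drops to a single bond, and N9-C3 rises to a double bond. The product has a new five-membered ring of C7, N2, N9, C3 and O8, with no formal charges, and O8 now bridges C3 and C7. The methyl group stays on C7 and the pyridine ring on C3.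

Counted from the reactant at its lowest located minimum: electronic energies, gas phase, geometries from B3LYP-D3(BJ)/def2-SVP throughout. The barrier of this step: 7.1 kcal/mol at B3LYP-D3(BJ)/def2-SVP; 5.1 kcal/mol at ωB97M-V/def2-TZVP; the move, -2.0 kcal/mol. The 97 steps of its class computed alike show -1.6 kcal/mol in the median for that change, eight of ten between -2.3 kcal/mol and -1.4 kcal/mol: this step lies inside that span. In eight of ten or more of these steps the class's median, added to the barrier at B3LYP-D3(BJ)/def2-SVP, gave the barrier at ωB97M-V/def2-TZVP to within 0.7 kcal/mol: on a next step of the class computed alike allow for that much. For this step too the sum came within the allowance: 5.5 kcal/mol, 0.4 kcal/mol from its barrier at ωB97M-V/def2-TZVP; taken as it is, the barrier at B3LYP-D3(BJ)/def2-SVP misses that at ωB97M-V/def2-TZVP by 2.0 kcal/mol; this step is itself among the 97 steps counted.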